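What the forecaster could see was the pair of drawn structures, the list of bonds that change, and the level and medium of the calculation; what stayed hidden was every number. The reactant `Nc1[nH][c:8](=[O:1])o[cH:9]1` is a five-membered ring that carries an amino group, a ring nitrogen with its hydrogen, a ring oxygen, and an exocyclic carbonyl group at C8. The product `Nc1[nH][c:8]([OH:1])[o+][c-:9]1` has the same skeleton, but the former H9 now sits on O1, C9 is drawn with a negative formal charge and the neighbouring ring oxygen with a positive one. Read from the drawings, C9-H9 breaks and O1-H9 forms. The hydrogen passes from C9 to O1 across the ring oxygen and C8, so the reacting atoms close a ring of five atoms at the transition state.

From this geometry the forecaster reasoned that the carbon, the hydrogen and the oxygen would have to stand in a strongly bent arrangement. Such a bent transfer was expected to be costly in itself. The forecaster argued that the bond to be given up would be a strong one, since it sits on a trigonal ring carbon. The forecaster judged the product to be very unfavourable, with a lone pair on carbon beside a positively charged oxygen. It reasoned that the amino group, the ring nitrogen and the new hydroxyl group could not make up for that. On the strength of so costly a product the transition state was expected to resemble the product, with the bond to carbon stretched substantially and the bond to oxygen close to complete. The barrier was expected to be very high.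

The geometry of the saddle point is the place to begin. The carbon-hydrogen bond starts as C9-H9 measuring 1.08 Å at the reactant end of the path, and the oxygen-hydrogen bond ends as O1-H9 measuring 0.97 Å at the product end of the path. Between these limits, the calculation locates a saddle point with O1-H9 at 1.26 Å and C9-H9 at 1.55 Å at the transition state. How far each bond has come is a matter of bond orders, and for these the charges are IAO charges and the bond orders are of Wiberg's kind, in the IAO basis, at B3LYP-D3(BJ)/def2-SVP. The calculation gives C9-H9 with a bond order of 0.44 at the transition state and O1-H9 with a bond order of 0.42. In terms of progress, C9-H9 has made 54% of its change in bond order, and O1-H9 has made 51% of its change in bond order. As for the course of the transfer, the path runs in one stage, and along the path C9-H9 and O1-H9 change together. The carbonyl bond takes part as well: the calculation gives C8-O1 with a bond order of 1.28 at the transition state. The charges describe the migrating hydrogen and the carbon it leaves. The calculation assigns H9 with a charge of 0.16 e at the reactant end of the path and H9 with a charge of 0.28 e at the transition state. For the carbon it assigns C9 with a charge of -0.09 e at the reactant end of the path and C9 with a charge of -0.26 e at the transition state.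

The energies come next, and a convention is needed for them: barriers are counted from the minimum at the reactant end of the path; unless something else is named they are given in electronic energy, in the gas phase, at ωB97M-V/def2-TZVP//B3LYP-D3(BJ)/def2-SVP. For the transfer the calculation gives a barrier of 139.5 kcal/mol in electronic energy above the minimum at the reactant end of the path at ωB97M-V/def2-TZVP//B3LYP-D3(BJ)/def2-SVP in the gas phase. For the step as a whole it gives a reaction energy of 60.8 kcal/mol in electronic energy between the minima at the two ends of the path at ωB97M-V/def2-TZVP//B3LYP-D3(BJ)/def2-SVP in the gas phase.

The verdicts can now be taken item by item. On the oxygen-hydrogen distance: the blind forecast of 1.22 Å for O1-H9 at the transition state came out 0.04 Å too short, which counts as a hit. On the carbon-hydrogen distance: the forecast of 1.38 Å for C9-H9 came out 0.17 Å too short. On the position of the saddle point along the path: the blind forecast that the transition state would be late does not hold: the transition state is central. On the barrier: the blind forecast of 64.0 kcal/mol for the barrier in electronic energy above the minimum at the reactant end of the path at ωB97M-V/def2-TZVP//B3LYP-D3(BJ)/def2-SVP in the gas phase came out 75.5 kcal/mol too low.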